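The forecaster could see the structures, the bonds that change, the level, the medium and what was asked. It could see none of the calculated numbers.

The step as drawn: `O=[S:8]1(=O)[CH2:1][CH:9]=[CH:7][CH:2]=[C:3](Cc2ccccc2)[CH2:10]1>>O=[S:8]=O.c1ccc(C[C:3](/[CH:2]=[CH:7]\[CH:9]=[CH2:1])=[CH2:10])cc1`.

The step drawn here, read from left to right, is a cheletropic loss of sulfur dioxide from a 2,7-dihydrothiepine 1,1-dioxide to a hexa-1,3,5-triene whose middle double bond is cis along the chain.

Reading the left side first: the ring has seven atoms, going round S8, C1, C9, C7, C2, C3 and C10. S8 carries the two oxygens and is bonded to both methylene ends, C1 and C10. The ring double bonds lie between C9 and C7 and between C2 and C3. The benzyl group sits on C3, and C3 is the neighbour of C10. On the right side sulfur dioxide stands apart, and the open chain has three double bonds in the triene, C1-C9, C7-C2 and C3-C10. Two bonds break, C1-S8 and C10-S8. C9-C7 and C2-C3 drop to single bonds. The questions for someone holding only these drawings: how long each carbon-sulfur bond is at the transition state, where that transition state sits on the path, and how high the barrier is.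

The forecaster thought the electrons of the two breaking bonds would flow into the extended pi system of the ring. The forecaster argued that a flexible seven-membered ring would let C1 and C10 twist in opposite senses as they separate, a mistaken picture, since the favoured thermal motion in such extrusions is conrotatory, with both ends turning in the same sense. On that mistaken premise, the forecaster judged that the opposed twist should ease the loss of sulfur dioxide. The forecaster expected C10 to pick up partial radical or anionic character as C10-S8 stretched. The forecaster took that character to spread over C3 and C2, mistakenly for C3, which as the middle carbon of the allyl unit takes almost none, and so expected the benzyl group to add a small stabilisation and weaken that side. The forecaster concluded that C10-S8 would be somewhat longer than C1-S8. Both bonds should lie well beyond a normal single bond and should stop short of a complete break. Both bonds should be stretched and the new pi bonds only partly formed, so the forecaster judged that the transition state would be central.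

Now the saddle point, which has a single imaginary frequency of 245i cm-1. On the C1 side, the optimised structures have C1-S8 at 1.85 Å at the reactant end of the path, then C1-S8 at 2.56 Å at the transition state. The forecast of 2.35 Å for C1-S8 came out 0.21 Å too short. For the other carbon-sulfur bond the calculation has C10-S8 at 1.83 Å at the reactant end of the path, then C10-S8 at 2.11 Å at the transition state. The forecast of 2.50 Å for C10-S8 came out 0.39 Å too long.

Bond orders are Wiberg bond orders in the IAO basis and charges are IAO charges, at B3LYP-D3(BJ)/def2-SVP. In these terms, the bond order of C10-S8 at the transition state, 0.45, is larger than that of C1-S8, 0.19. The three links drawn double in the triene carry C1-C9 with a bond order of 1.59 at the transition state, C7-C2 with a bond order of 1.51 and C3-C10 with a bond order of 1.33. The two links drawn single there carry C9-C7 with a bond order of 1.30 and C2-C3 with a bond order of 1.34. Sulfur carries 1.91 e on S8 at the reactant end of the path, then 1.48 e on S8 at the transition state.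

On how far the breaking has come, C1-S8 has covered 75% of the way to its product bond order, and C10-S8 has covered 44% of the way to its product bond order. On average the two breaking bonds stand at 59% of their change in bond order, with a synchronicity of 0.74 at the transition state. The blind forecast that the transition state would be central holds: the saddle point is central. Along the path C1-S8 changes before C10-S8, and along the path the bonds change in one stage.

Energies come at the end of these notes. What follows is electronic energy at ωB97M-V/def2-TZVP on geometries from B3LYP-D3(BJ)/def2-SVP in the gas phase wherever nothing else is named, with each barrier counted from the minimum at the reactant end of the path. The step carries a reaction energy of 23.2 kcal/mol in electronic energy between the minima at the two ends of the path at ωB97M-V/def2-TZVP//B3LYP-D3(BJ)/def2-SVP in the gas phase. For the climb itself, on the geometries optimised at B3LYP-D3(BJ)/def2-SVP, the saddle point's and those of the minima on both sides, the barrier in electronic energy above the minimum at the reactant end of the path in the gas phase comes to 18.9 kcal/mol at B3LYP-D3(BJ)/def2-SVP, 21.6 kcal/mol at B3LYP-D3(BJ)/6-31G(d), 25.1 kcal/mol at B3LYP-D3(BJ)/def2-TZVP, 27.1 kcal/mol at PBE0-D3(BJ)/def2-SVP and 37.0 kcal/mol at ωB97M-V/def2-TZVP. The blind forecast of 27.0 kcal/mol for the barrier in electronic energy above the minimum at the reactant end of the path at ωB97M-V/def2-TZVP//B3LYP-D3(BJ)/def2-SVP in the gas phase came out 10.0 kcal/mol too low.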